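The ring of atoms in which the bonds change has five members at the transition state, and all five can be picked out of the reaction as drawn: `Br[C:9]#[N+:6][O-:1].O=C1CCC[C:4](Cl)=[CH:7]1>>O=C1CCC[C@@:4]2(Cl)[C:9](Br)=[N:6][O:1][C@@H:7]12`. Three of them are the chain O1, N6, C9 of `[O-:1][N+:6]#[C:9]Br`, a nitrile oxide with bromine on its carbon. As drawn, N6 carries a formal plus charge, O1 a formal minus charge, and C9 is tied to N6 by a triple bond. The other two are C4 and C7, the alkene carbons of `O=C1[CH:7]=[C:4](Cl)CCC1`, a cyclic ketone whose double bond starts at the carbon next to the carbonyl group. C7 bears a hydrogen and is bonded to the ketone carbon, while C4 bears chlorine and connects to the three methylene groups of the six-membered ring.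

Now read across the arrow and follow each end of the chain. C9 is bonded to C4 in the product and O1 to C7, so the carbon end of the nitrile oxide goes to the chlorine-bearing carbon and the oxygen end goes to the carbon that keeps its hydrogen. Two bonds form and none breaks outright: bromine stays on C9, chlorine stays on C4, and the ketone is left alone. The product, `O=C1CCC[C@@:4]2(Cl)[C:9](Br)=[N:6][O:1][C@@H:7]12`, keeps the six-membered carbon ring and has a new ring sharing C4 and C7 with it, with O1 and N6 bonded to each other and C9 doubly bonded to N6. Its formal charges are gone, and C4 now has four single bonds, to chlorine, C9, C7 and a methylene carbon.

What a synthetic chemist wants next is the height of the pass on the way to this product. Energies are electronic, at B3LYP-D3(BJ)/def2-SVP; the barrier is counted from the complex of the two partners; each number in a solvent rests on single points at the gas-phase geometries and is set against the gas phase; 0.5 kcal/mol or less counts as about the same. The saddle point in question is the one where C9-C4 and O1-C7 form in the same step. For this saddle point the calculation gives a barrier of 19.7 kcal/mol in the gas phase. The conductor-like model lowers the barrier by 0.2 kcal/mol in acetonitrile and leaves it unchanged to the tenth of a kcal/mol in toluene: both count as about the same as in the gas phase. SMD lowers the barrier by 0.9 kcal/mol in acetonitrile and lowers it by 0.1 kcal/mol in toluene: the second counts as about the same as in the gas phase. For acetonitrile SMD leaves the barrier 0.7 kcal/mol below the conductor-like model's, the larger of the two gaps between the models. By charge is meant the IAO charge. The labelled atoms are O1, N6 and C9 of the nitrile oxide and C4 and C7 of the alkene; C9-C4 and O1-C7 form at them, C9-N6 drops to a double bond and C4-C7 drops to a single bond. The labelled atoms bear 0.35 e less charge, whatever its sign, at the transition state than at the reactant end of the path. Take 100 steps computed alike whose labelled atoms bear over 0.10 e less charge, signs aside, at the transition state: acetonitrile in the conductor-like model lowers the barrier in 31 of them, leaves it about the same in 37 and raises it in 32; this step is among the 37 with about the same barrier; in SMD acetonitrile lowers this step's barrier.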